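`C[C:5]1=[C:1](c2ccco2)[C@H:9]2CC[C@@H:7]1[C:6]2=[O:4]>>C[C:5]1=[CH:7]CC[CH:9]=[C:1]1c1ccco1.[C-:6]#[O+:4]`

`C[C:5]1=[C:1](c2cccc(F)c2)[C@@H:9]2CC[C@H:7]1[C:6]2=[O:4]>>C[C:5]1=[CH:7]CC[CH:9]=[C:1]1c1cccc(F)c1.[C-:6]#[O+:4]`

Each of the two reactions drawn here, read from left to right, is a cheletropic loss of carbon monoxide from a cyclic ketone to a diene.

What stays the same in the 2-furyl member and the 3-fluorophenyl member is the bicyclic ketone core. Six carbons make up a ring: C5, C1, C9, two methylene carbons and C7, with a double bond between C5 and C1 and a methyl group on C5. C6 bridges that ring from C9 to C7 and carries O4 as its ketone oxygen. In both reactions C9-C6 and C7-C6 break, and the bridge leaves the ring with C6 still bonded to O4, as C6-O4 rises to a triple bond. In the ring left behind, C9-C1 rises to a double bond, C5-C7 rises to a double bond, and C1-C5 drops to a single bond.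

The one group that is changed sits on C1. In the 2-furyl member it is a five-membered ring holding one oxygen, attached through the carbon beside that oxygen. In the 3-fluorophenyl member it is a benzene ring with fluorine two bonds away from the point of attachment. C1 is in neither of the bonds that break. It is bonded directly to C9, one of the two atoms that loses its bond to C6. The products of each reaction are carbon monoxide and a six-membered ring diene, which keeps the methyl group on C5 and the changed group on C1.

Both members' barriers are counted from the reactant at its lowest located minimum; both kinds of energy rest on the geometries computed at B3LYP-D3(BJ)/def2-SVP, and the harmonic frequencies are computed there too; the level B3LYP-D3(BJ)/def2-SVP and the gas phase apply to every barrier here; no lower barrier is named where the two lie within 1.0 kcal/mol; the free energies are for 298.15 K, each molecule taken as an ideal gas at 1 atm.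

In electronic energy one finds a barrier of 37.7 kcal/mol for the 2-furyl member and of 36.5 kcal/mol for the 3-fluorophenyl member: the 3-fluorophenyl member has the lower barrier, by 1.2 kcal/mol.

For the 2-furyl member the barrier in free energy is 34.7 kcal/mol, for the 3-fluorophenyl member it is 33.0 kcal/mol: the 3-fluorophenyl member has the lower barrier, by 1.7 kcal/mol.

From electronic energy to free energy the 2-furyl member's barrier moves by -3.0 kcal/mol and the 3-fluorophenyl member's by -3.5 kcal/mol; with its sign, as the 3-fluorophenyl member's barrier less the 2-furyl member's, the gap reads -1.2 kcal/mol and then -1.7 kcal/mol: a move of 0.5 kcal/mol.

Taking the counted pairs of the class together, 320 pairs of 264 reactions, the median size of a barrier's move is 3.0 kcal/mol, that of a gap's move 0.3 kcal/mol; 0.8 kcal/mol or less is the move of eight gaps in ten; the order that is called in electronic energy, in 131 pairs, stands in free energy in 111, is turned round in none and is too close to call in 20; this pair is among those counted.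

For a further pair of this class, the gap in free energy is estimated as the gap in electronic energy, plus or minus 0.8 kcal/mol in eight cases of ten; the barriers themselves move at least twice as far: 3.0 kcal/mol in the median against 0.3 kcal/mol; these numbers leave aside how near the harmonic treatment comes to the truth.

This pair's gap moves by 0.5 kcal/mol, within the allowance of 0.8 kcal/mol; the 3-fluorophenyl member has the lower barrier in electronic energy and in free energy alike: the order holds.

How often such an estimate holds was counted on some computed cases of the class; for further cases it may hold less often.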